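The forecaster had the drawn structures, the bonds that change, the method and the medium before it, and no calculated number. The reactant is `CC[CH:4]([C-:7]=[NH2+:5])[OH:1]` and the product is `CC/[CH:4]=[C:7](/[OH:1])[NH2:5]`. As drawn, the hydroxyl oxygen O1 sits on C4 in the reactant and on C7 in the product. C7-O1 forms and C4-O1 breaks. C7 carries a formal negative charge and N5 a formal positive charge at the start; both are gone at the end. C4 keeps its ethyl group and its hydrogen throughout.

What kind of carbon is C7? The forecaster pictured it as a divalent carbon with an empty orbital that would be partly filled by the lone pair of N5. It reasoned that the lone pairs of O1 could reach across to this carbon. The oxygen was expected to pass through a bridged arrangement in which it would be bound to C4 and C7 at once.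

How high should the climb be? The forecaster argued that a shift toward such a carbon should be easy in itself. It thought that the amino group would blunt the pull of C7, and it reasoned that the migrating oxygen would also have to loosen a strong bond to C4. The ethyl group was expected to count for little. From these opposed effects the forecaster concluded that the barrier should be of middling height.

Where should the oxygen stand at the top? The forecaster expected it to sit roughly evenly between the two carbons, with the new contact to C7 expected to be somewhat the longer of the two. The forecaster inferred that a transition state of this kind should lie in the middle of the path.

Now the calculation, beginning with geometry. Three of the labelled atoms, C4, C7 and O1, form a ring at the saddle point, and N5 lies outside it. The optimised saddle point has a single imaginary frequency of 645i cm-1. The oxygen starts from a C4-O1 distance of 1.42 Å at the reactant end of the path. At the top the structure shows a C4-O1 distance of 1.91 Å at the transition state. For this bond, the forecast of 1.90 Å for C4-O1 was 0.01 Å too short, which counts as a hit.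

The other arm of the bridge comes next. The saddle point has a C7-O1 distance of 1.79 Å, and the path ends with a C7-O1 distance of 1.37 Å at the product end of the path. The blind forecast of 2.00 Å for C7-O1 at the transition state was 0.21 Å too long.

How far have the bonds come? A word on terms is needed: by bond order is meant the Wiberg bond order in the IAO basis, by charge the IAO charge, at B3LYP-D3(BJ)/def2-SVP. The bridge consists of C7-O1 with a bond order of 0.55 at the transition state and C4-O1 with a bond order of 0.47. The two neighbouring bonds are C7-C4 with a bond order of 1.32 and C7-N5 with a bond order of 1.32. In the computed bond orders, the two forming and breaking bonds have made 53% of their change in bond order on average. Along the path the bonds change in one stage. On the place of the saddle point along the path, the blind forecast that the transition state would be central holds: this is a central transition state.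

What remains is the energy. The convention is this: unless something else is named, an energy here is an electronic energy at ωB97M-V/def2-TZVP on geometries from B3LYP-D3(BJ)/def2-SVP in the gas phase, and a barrier is counted from the minimum at the reactant end of the path. Between its two ends the step has a -34.8 kcal/mol reaction energy in electronic energy between the minima at the two ends of the path at ωB97M-V/def2-TZVP//B3LYP-D3(BJ)/def2-SVP in the gas phase. The climb to the bridged structure comes out as a barrier in electronic energy above the minimum at the reactant end of the path at ωB97M-V/def2-TZVP//B3LYP-D3(BJ)/def2-SVP in the gas phase that comes to 51.7 kcal/mol. As to the height, the blind forecast of 25.0 kcal/mol for the barrier in electronic energy above the minimum at the reactant end of the path at ωB97M-V/def2-TZVP//B3LYP-D3(BJ)/def2-SVP in the gas phase was 26.7 kcal/mol too low.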